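What can be read off the drawing before any number is asked for? The reactant `NC(=O)/[CH:3]=[CH:7]/COC/[CH:2]=[CH:6]/[CH:9]=[CH2:5]` is one chain with two unsaturated ends. One end is a four-carbon diene running C2, C6, C9, C5, and C5 is its terminal methylene carbon. The other end is the alkene C3=C7, and C3 carries the primary amide group. C7 and C2 are each attached to a methylene group, and an ether oxygen joins these two methylene groups.

Which bonds must change to reach `NC(=O)[C@H:3]1[CH2:5][CH:9]=[CH:6][C@H:2]2COC[C@@H:7]21`? C5-C3 forms and C2-C7 forms. C9-C6 rises to a double bond. C5-C9 drops to a single bond, C6-C2 drops to a single bond, and C3-C7 drops to a single bond. The product as drawn has a six-membered carbon ring fused to a five-membered ring that contains the oxygen. The shape given for the transition state is trans, with the amide carbonyl group s-cis to the C3=C7 double bond.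

What would one expect without a calculation? The forecaster reasoned that the amide group pulls electron density out of the alkene and that C7 should therefore be the more reactive partner for C2. The forecaster argued that C7 hangs directly on the tether and that the C2-C7 contact would be forced short. It reasoned that C3 bears the substituent at the open end, so C2-C7 was expected to change before C5-C3. The forecaster pictured no intermediate, and it expected a path in one stage. The forecaster judged that neither reacting side dominates, so the saddle point should be central. The forecaster thought that the amide group would make the climb easier, while the tether was expected to add a cost.

Two conventions have to be fixed before any value means anything. On energies, what follows is electronic energy at B3LYP-D3(BJ)/def2-SVP in the gas phase wherever nothing else is named, with each barrier counted from the minimum at the reactant end of the path. On bonding, by bond order is meant the Wiberg bond order in the IAO basis.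

Where do the two carbon pairs stand near the start of the stretch? In the calculation, 4% into the stretch of the path in which the bonds change, the electronic energy at B3LYP-D3(BJ)/def2-SVP in the gas phase stands at 8.0 kcal/mol above the minimum at the reactant end of the path; C5-C3 is 2.86 Å long (bond order 0.05), C2-C7 is 2.54 Å long (0.08).

How high is the top of the path? The computed profile shows a 16.2 kcal/mol barrier in electronic energy above the minimum at the reactant end of the path at B3LYP-D3(BJ)/def2-SVP in the gas phase. A sceptic asks whether another functional on the same geometry says the same, and that check yields a 19.9 kcal/mol barrier in electronic energy above the minimum at the reactant end of the path at ωB97M-V/def2-TZVP//B3LYP-D3(BJ)/def2-SVP in the gas phase. On the height, the blind forecast of 23.0 kcal/mol for the barrier in electronic energy above the minimum at the reactant end of the path at B3LYP-D3(BJ)/def2-SVP in the gas phase lies 6.8 kcal/mol over the calculated value.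

Where on the path does that top lie? The transition state comes at 46% of the stretch of the path in which the bonds change. Concerning its position, the blind forecast that the transition state would be central does not hold: judged by how far the bond changes have come, the transition state is early.

What remains to be looked at is the product end, where the lengths of the two new bonds tell how the ring stands. There 99% into the stretch of the path in which the bonds change, the electronic energy at B3LYP-D3(BJ)/def2-SVP in the gas phase stands at 21.3 kcal/mol below the minimum at the reactant end of the path; C5-C3 is 1.71 Å long (bond order 0.91), C2-C7 is 1.57 Å long (0.94).

Does anything interrupt the way between those ends? The blind forecast that the path would run in one stage holds: the path runs in one stage.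

And which of the two new bonds goes ahead of the other? As to the sequence, the forecast that C2-C7 would change before C5-C3 along the path stays open: the calculation does not settle it.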